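Look at the starting structure before anything else: `C[C@H:4]1[O:7][C@H:1]2CC[C@H:9]21`. You see a four-membered ring holding O7, C1, C9 and C4, and it shares the C1-C9 edge with a four-membered carbon ring. C4 carries a methyl group and a hydrogen, H4. C1 carries a hydrogen, H1, and sits next to O7. O7 bridges C1 and C4.

Which ways can this skeleton come apart? Path 2 reads `C[C@H:4]1[O:7][C@H:1]2CC[C@H:9]21>>C/[CH:4]=[CH:9]\CC[CH:1]=[O:7]`. Here C1-C9 breaks and C4-O7 breaks, and what remains is an open chain with an alkene at one end and an aldehyde at the other. Path 1 reads `C[C@H:4]1[O:7][C@H:1]2CC[C@H:9]21>>C[CH:4]=[O:7].C1C[CH:1]=[CH:9]1`. Here C4-C9 breaks and O7-C1 breaks, and two molecules result, `CC=O` and `C1=CCC1`. On both paths the reacting atoms form a ring of four atoms at the transition state. Path 3 reads `C[C@H:4]1O[C@H:1]2CC[C@H]21>>C[C-:4]1[O+]=[C:1]2CC[C@H]21.[H][H]`. Here C4-H4 breaks, C1-H1 breaks and H4-H1 forms, and the organic product is drawn with a negative formal charge on C4 and a positive one on the oxygen.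

What would you expect from the drawings alone? The forecaster reasoned that the bond shared by the two small rings should be the weakest in the molecule. It reasoned that cutting this bond and a carbon-oxygen bond would open both rings at once, and that the transition state of path 2 should profit from this. The forecaster thought that the methyl group would help to stabilise the character developing at C4. For path 1 the forecaster argued that only the oxygen ring would be opened, while the carbon ring would stay and would take on a double bond. The forecaster expected that the barrier of path 1 would therefore lie above that of path 2. For path 3 the forecaster judged that a charge-separated product without any opened ring should be very unfavourable, and that its barrier would be by far the highest.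

A word on conventions: energies are given in electronic energy at ωB97M-V/def2-TZVP//B3LYP-D3(BJ)/def2-SVP in the gas phase, unless something else is named, and a barrier is counted from the minimum at the reactant end of the path. On the ranking, the blind forecast that the barriers would rise in the order path 2, path 1 and path 3 holds: in rising order of the barrier in electronic energy above the minimum at the reactant end of the path at ωB97M-V/def2-TZVP//B3LYP-D3(BJ)/def2-SVP in the gas phase: path 2, 52.5 kcal/mol; path 1, 63.8 kcal/mol; path 3, 94.0 kcal/mol.

How do the two ring openings compare? In the calculation, the barrier in electronic energy above the minimum at the reactant end of the path at ωB97M-V/def2-TZVP//B3LYP-D3(BJ)/def2-SVP in the gas phase of path 2 lies 11.3 kcal/mol below that of path 1. For the third route, the barrier in electronic energy above the minimum at the reactant end of the path at ωB97M-V/def2-TZVP//B3LYP-D3(BJ)/def2-SVP in the gas phase of path 3 lies 41.5 kcal/mol above that of path 2.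

Where do the paths end in energy? The products line up like this, in rising order of the reaction energy in electronic energy between the minima at the two ends of the path at ωB97M-V/def2-TZVP//B3LYP-D3(BJ)/def2-SVP in the gas phase: path 2, -17.1 kcal/mol; path 1, 8.7 kcal/mol; path 3, 85.2 kcal/mol.

Now to the saddle points themselves, and for that you need to know that bond orders are Wiberg bond orders in the IAO basis and charges are IAO charges, at B3LYP-D3(BJ)/def2-SVP. How far have the bonds come on path 2? The computed bond orders say that on average the two breaking bonds stand at 60% of their change in bond order at the transition state of path 2, and the transition state of path 2 is central. The four reacting atoms there carry a charge of -0.28 e on C9 at the transition state of path 2, a charge of 0.15 e on C4 and a charge of -0.60 e on O7, along with a charge of 0.27 e on C1.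

Turn to path 1. There on average the two breaking bonds stand at 55% of their change in bond order at the transition state of path 1, and the transition state of path 1 is central. Its reacting atoms show a charge of -0.22 e on C9 at the transition state of path 1, a charge of 0.11 e on C1 and a charge of -0.59 e on O7, along with a charge of 0.24 e on C4.

And path 3? For the loss of the two hydrogens, on average the three forming and breaking bonds stand at 67% of their change in bond order at the transition state of path 3, and the transition state of path 3 is late. Of its bonds, C1-H1 and H4-H1 are about equally far along at the transition state of path 3.

How evenly do the bonds change on each path? Side by side the three stand in rising order of the synchronicity at the transition state: path 1, 0.83, and path 2, 0.84, about the same; path 3, 0.94.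

What does the geometry's own level say about the barriers? Path 2 has a 51.2 kcal/mol barrier in electronic energy above the minimum at the reactant end of the path at B3LYP-D3(BJ)/def2-SVP in the gas phase on path 2. Path 1 has a 62.0 kcal/mol barrier in electronic energy above the minimum at the reactant end of the path at B3LYP-D3(BJ)/def2-SVP in the gas phase on path 1. Path 3 has a 90.4 kcal/mol barrier in electronic energy above the minimum at the reactant end of the path at B3LYP-D3(BJ)/def2-SVP in the gas phase on path 3.

That leaves the verdict on the fork: path 2 is favoured over path 1, of the paths computed.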